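`O=[C:7]=[C:5](F)F.CO[C:8]#[CH:2]`

Exam question: what does exchanging the two groups on C5 of a ketene, fluoro for cyanomethyl, do to its ring closure with an alkyne?

Both reactions use the same alkyne, `[CH:2]#[C:8]OC`, in which C8 bears the methoxy group and C2 bears the hydrogen. Both ketenes keep the same cumulated chain of C5, C7 and oxygen. Both reactions form the same two bonds, C5-C2 and C7-C8. C5-C7 drops to a single bond, and C8-C2 ends as the double bond of the new ring. Each product as drawn contains a four-membered ring with a ketone in it.

The fluoro reaction is drawn as `O=[C:7]=[C:5](F)F.CO[C:8]#[CH:2]>>CO[C:8]1=[CH:2][C:5](F)(F)[C:7]1=O`. The cyanomethyl partner is `N#CC[C:5](CC#N)=[C:7]=O`, and its product is `CO[C:8]1=[CH:2][C:5](CC#N)(CC#N)[C:7]1=O`. The one change therefore sits on C5 itself, an atom that gains a bond in the reaction: two fluorines in one ketene, two cyanomethyl groups in the other.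

Three questions are open. How high is each barrier? How far has each new bond come at each transition state? Where does each reaction end?

The setting, unless another is named: electronic energy, ωB97M-V/def2-TZVP//B3LYP-D3(BJ)/def2-SVP, the gas phase, with a barrier measured from the separated molecules. In the calculation, going from the fluoro member to the cyanomethyl member raises the barrier in electronic energy above the separated molecules at ωB97M-V/def2-TZVP//B3LYP-D3(BJ)/def2-SVP in the gas phase by 15.3 kcal/mol, from 6.8 kcal/mol to 22.1 kcal/mol.

Now the transition states. The bond orders are of Wiberg's kind, in the IAO basis, at B3LYP-D3(BJ)/def2-SVP. The change was made on C5, and the new bond at that atom is C5-C2, the one to take up next. How far has it come? The share of its change in bond order that C5-C2 has made at the transition state of the fluoro member, 8%, is smaller than that at the transition state of the cyanomethyl member, 19%.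

The other new bond joins the ketene carbon C7 to C8, the alkyne carbon with the methoxy group. How far has this one come? The share of its change in bond order that C7-C8 has made at the transition state of the fluoro member, 32%, is smaller than that at the transition state of the cyanomethyl member, 62%.

Which bond is further along inside each structure? C7-C8 is further along than C5-C2 at the transition state of the fluoro member, and at the transition state of the cyanomethyl member, C7-C8 is further along than C5-C2.

How evenly do the two bonds change? The synchronicity at the transition state of the fluoro member, 0.40, is smaller than that at the transition state of the cyanomethyl member, 0.47.

Seen over both bonds at once, the mean share of their change in bond order that the two forming bonds have made at the transition state of the cyanomethyl member, 40%, is larger than that at the transition state of the fluoro member, 20%.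

Where on the path do the saddle points stand? The transition state of the fluoro member is early, while the transition state of the cyanomethyl member is central.

Where does each reaction end? As computed, the reaction energy in electronic energy between the separate, relaxed molecules of the two sides at ωB97M-V/def2-TZVP//B3LYP-D3(BJ)/def2-SVP in the gas phase for the cyanomethyl member, -57.1 kcal/mol, is higher than that for the fluoro member, -84.4 kcal/mol.

With the energies taken at the geometry's own level, the barrier in electronic energy above the separated molecules at B3LYP-D3(BJ)/def2-SVP in the gas phase for the cyanomethyl member, 15.1 kcal/mol, is higher than that for the fluoro member, 2.8 kcal/mol.

Which share of bond change at the transition state goes with the barrier here?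

In this pair the lower barrier in electronic energy above the separated molecules at ωB97M-V/def2-TZVP//B3LYP-D3(BJ)/def2-SVP in the gas phase goes with the smaller share of its change in bond order that C7-C8 has made at the transition state.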